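In `C=[CH:1][C:3](C)(C)[CH2:5][NH:2]C>>C[C:3](C)=[CH2:5].C=[CH:1][NH:2]C` the bonds to make and break can be read straight off the drawing: N2-C1 forms, C3-C1 breaks and C5-N2 breaks. A carbon-nitrogen bond forms, a carbon-carbon bond breaks, a carbon-nitrogen bond breaks and a carbon-carbon single bond becomes a double bond: this pattern the step shares with the other members of its class, steps that start from one molecule, all from two public data sets, all recomputed at one level. In the steps of one class the same bonds change and the same ones share an atom; the members have at most 10 non-hydrogen atoms.

The starting material is one open-chain molecule, a secondary amine with a terminal alkene in the same chain. N2 carries a methyl group, one hydrogen and the methylene carbon C5. C5 has two hydrogens and is joined to C3. C3 is a quaternary carbon: it holds C5, C1 and two methyl groups. C1 is the inner carbon of the vinyl group; it has one hydrogen and is double-bonded to an unlabelled terminal methylene carbon. Read along the chain, the reacting atoms run C1, C3, C5, N2, and in the reactant N2 and C1 have no bond between them. At the saddle point these reacting atoms form a ring of four atoms. One molecule gives two. The new alkene is isobutene: C3-C5 rises to a double bond, C3 now has three carbon neighbours, and C5 is the methylene end of that alkene. The other product is an enamine, where C1 now bears N2 in the place of C3, so the nitrogen stands directly on the vinyl group.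

B3LYP-D3(BJ)/def2-SVP for energies, geometries and harmonic frequencies alike, an ideal gas at 298.15 K and 1 atm; in this class one molecule passes through the saddle point, and barriers count from the minimum at the reactant end of the path. Three terms lead from the electronic barrier to the free energy of activation: zero-point energy, thermal enthalpy, and minus the temperature times the entropy, each as a change. For this step the calculation gives 73.7 kcal/mol in electronic energy and 71.5 kcal/mol in free energy: its correction is -2.2 kcal/mol. 387 steps counted for the class: a median correction of -1.9 kcal/mol, four in five between -3.4 kcal/mol and -0.8 kcal/mol; this step's correction lies inside that range. To estimate a further step of this class, take 1.9 kcal/mol off its electronic barrier and expect to be within 1.5 kcal/mol, as for at least four in five counted steps. Here: 71.8 kcal/mol with the median correction, 71.5 kcal/mol by the calculation: 0.3 kcal/mol apart, inside the margin.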